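The bonds to be made and broken in `COC[C:3]#[N+:4][CH-:10]/[CH:8]=[CH:5]\[CH3:1]>>COC/[CH:3]=[N:4]/[CH:10]=[CH:8]\[CH:5]=[CH2:1]` are H1-C3, which forms, and H1-C1, which breaks. The step drawn here, read from left to right, is a [1,6] shift of hydrogen from a methyl group, cis to the dipole on the far carbon of the vinyl group, to the nitrile carbon of a C-vinyl nitrile ylide, giving a 2-azatriene. H1 starts on C1, a methyl carbon bonded to C5. C5 is joined by a double bond to C8, and C8 is bonded to C10, which bears the formal negative charge. C10 is attached to N4, which bears the formal positive charge, and N4 is joined by a triple bond to C3. C3 carries a methoxymethyl group and no hydrogen. The hydrogen therefore travels between the two ends of a chain of six heavy atoms. Once the former H1 sits on C3, the drawing has changed along the whole chain: C1-C5 rises to a double bond, C8-C10 rises to a double bond, C5-C8 drops to a single bond, and C3-N4 drops to a double bond.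

Several questions are open. How long are the two partial bonds to H1 at the saddle point? Which of H1-C1 and H1-C3 has come further there, and where does that point lie between reactant and product? What charge does H1 carry in transit? How high is the climb, and where does the step end?

The optimised reactant has an H1-C1 distance of 1.10 Å at the reactant end of the path, and the other end has an H1-C3 distance of 1.11 Å at the product end of the path. Between these two structures stands the saddle point, with lengths of 1.42 Å for H1-C3 and 1.31 Å for H1-C1 at the transition state. For the analysis of this structure, charges are IAO charges and bond orders are Wiberg bond orders in the IAO basis, at B3LYP-D3(BJ)/def2-SVP. H1-C3 stands at 43% of its change in bond order at the transition state, and H1-C1 stands at 45% of its change in bond order. At the transition state, H1-C1 and H1-C3 are about equally far along. This is a central transition state. The chain between the two ends has C1-C5 with a bond order of 1.27 at the transition state, C8-C10 with a bond order of 1.31 and C5-C8 with a bond order of 1.55. Next to the nitrogen atom stands C10-N4 with a bond order of 1.41. Along the path the bonds change in one stage.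

The migrating atom itself has a charge of 0.12 e on H1 at the reactant end of the path and a charge of 0.13 e on H1 at the transition state.

That leaves the energies. Unless something else is named, an energy here is an enthalpy at M06-2X/def2-TZVP on geometries from B3LYP-D3(BJ)/def2-SVP in the gas phase and a barrier is counted from the minimum at the reactant end of the path. The calculation gives a barrier of 11.3 kcal/mol above the minimum at the reactant end of the path, in enthalpy at M06-2X/def2-TZVP//B3LYP-D3(BJ)/def2-SVP in the gas phase. Computed from end to end, the step has a reaction energy of -18.7 kcal/mol between the minima at the two ends of the path, in enthalpy at M06-2X/def2-TZVP//B3LYP-D3(BJ)/def2-SVP in the gas phase.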